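Let's read the drawing together: `COC(=O)[C:7](Cl)=[CH2:6].C[C:4](=[O:9])[O:8][OH:5]>>COC(=O)[C@:7]1(Cl)[CH2:6][O:5]1.C[C:4]([OH:9])=[O:8]`. What sits at the reacting atoms? In `[CH2:6]=[C:7](Cl)C(=O)OC` the double bond C6-C7 has a methylene end at C6, while C7 bears a chlorine and a methyl ester group. In `C[C:4](=[O:9])[O:8][OH:5]`, peracetic acid, C4 carries a methyl group and the carbonyl oxygen O9; its other oxygen, O8, is bonded to O5, which holds H5. The step drawn here, read from left to right, is an epoxidation of an alkene by a peracid (the Prilezhaev reaction).

What is new on the product side? O5 is now bonded to two carbons: C6-O5 and C7-O5 are new bonds, and C6-C7 drops to a single bond. And which bonds are gone? O5-O8 breaks, and O5-H5 breaks too, with H5 passing to O9, where H5-O9 forms. At C4, C4-O9 drops to a single bond and O8-C4 rises to a double bond.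

What do you have on the right, then? One product, `COC(=O)[C@:7]1(Cl)[CH2:6][O:5]1`, is an epoxide, with a three-membered ring of two carbons and one oxygen. In it C7 has four different neighbours and is drawn as a stereocentre. The other product, `CC(=O)O`, is acetic acid.

Reaction energies are differences between the separate, relaxed molecules of the two sides; the energies are electronic, in the gas phase; only the level of the energy changes: the geometries are those of B3LYP-D3(BJ)/def2-SVP. This step's reaction energy is -49.5 kcal/mol at M06-2X/def2-TZVP and -46.6 kcal/mol at ωB97M-V/def2-TZVP: a shift of +2.9 kcal/mol. In this class, with 503 steps counted, the same change of level shifts the reaction energy by +3.1 kcal/mol in the median, by +2.5 kcal/mol to +3.8 kcal/mol in eight of ten; this step is among those counted and lies inside that span. As to a further step of the class, the class's rule gives its reaction energy at ωB97M-V/def2-TZVP as the one at M06-2X/def2-TZVP plus 3.1 kcal/mol; the margin is 0.7 kcal/mol, that span's farthest reach from its median; the margin tells how well the one level can stand in for the other in this class, not how accurate either is. Worked on this step, -49.5 kcal/mol plus 3.1 kcal/mol makes -46.4 kcal/mol; the calculation at ωB97M-V/def2-TZVP has -46.6 kcal/mol; 0.2 kcal/mol apart, inside the margin.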